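`C[c:9]1[cH:1][o:4][c:3](N)[cH:6]1`

The reacting atoms C1, O4, C3, H6, C6 and C9 form a ring of six atoms at the transition state. In the reactant `C[c:9]1[cH:1][o:4][c:3](N)[cH:6]1` the atoms C9, C1, O4, C3 and C6 make up a five-membered heterocycle. C9 carries a methyl group, C3 carries an amino group, and C6, which stands between them, carries H6. The product `C[C:9]([CH:1]=[O:4])=[C:6]=[CH:3]N` is an open chain. Here the former H6 sits on C3, C6 holds two cumulated double bonds, one to C9 and one to C3, and C1 and O4 make up an aldehyde group attached to C9.

Reading the two structures side by side gives the list of changes. C3-H6 forms. C6-H6 breaks. O4-C3 breaks, and with it the heterocycle opens. C9-C6 rises to a double bond, C9-C1 drops to a single bond, and C1-O4 rises to a double bond. The hydrogen moves from one carbon atom to its neighbour, and the ring oxygen departs from the very carbon atom that receives the hydrogen.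

Several things remain open. Where on the path does the transition state lie? How high is it? Does the ring open while the hydrogen moves, or do the two events come one after the other?

Two conventions are needed for what follows: bond orders are Wiberg bond orders in the IAO basis, and the level is B3LYP-D3(BJ)/def2-SVP in the gas phase and the energies are given in electronic energy, unless something else is named; a barrier is counted from the minimum at the reactant end of the path.

The place to look at is the hydrogen between C6 and C3, with the carbon-oxygen bond of the ring beside it. In the calculation, the transition state comes at 23% of the stretch of the path in which the bonds change. At that point, 23% into the stretch of the path in which the bonds change, the electronic energy at B3LYP-D3(BJ)/def2-SVP in the gas phase stands at 74.6 kcal/mol above the minimum at the reactant end of the path; C3-H6 is 1.22 Å long (bond order 0.60), C6-H6 is 1.50 Å long (0.29), O4-C3 is 1.42 Å long (0.93). The climb along the path comes out as a barrier of 74.6 kcal/mol in electronic energy above the minimum at the reactant end of the path at B3LYP-D3(BJ)/def2-SVP in the gas phase. A single-point energy on the same geometries yields a barrier of 70.5 kcal/mol in electronic energy above the minimum at the reactant end of the path at ωB97M-V/def2-TZVP//B3LYP-D3(BJ)/def2-SVP in the gas phase.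

Beyond the saddle point the atom pair to watch is O4 and C3, with the two bonds to H6 beside it. The computed path shows that 76% into the stretch of the path in which the bonds change, the electronic energy at B3LYP-D3(BJ)/def2-SVP in the gas phase stands at 62.6 kcal/mol above the minimum at the reactant end of the path; C3-H6 is 1.12 Å long (bond order 0.90), C6-H6 is 2.11 Å long (0.01), O4-C3 is 1.78 Å long (0.42).

What remains is the question of sequence between the hydrogen shift and the ring opening. As for the overall course, the path runs in two stages through a single transition state, with no minimum between them. For the new bond to hydrogen and the ring bond to oxygen the calculation finds that along the path C3-H6 changes before O4-C3.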